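At the reactant end of the path the carbon chain is open and no ring exists: `[OH+]=C(/[CH:9]=[CH:2]/F)/[CH:7]=[CH:8]/F>>OC1=[CH:7][C@H:8](F)[C@@H:2](F)[CH+:9]1`. On the left, a central carbon carries the protonated oxygen, which bears the formal positive charge, and two arms. One arm is the double bond C2-C9, attached to the central carbon through C9. The other is the double bond C7-C8, attached through C7. C2 and C8 stand at the outer ends of the arms, and each carries one fluorine and one hydrogen.

The molecule on the right holds a five-membered ring with a hydroxyl group on one ring carbon. There C2 and C8 are bonded to each other, and both are drawn with a fixed configuration. The formal positive charge now stands on C9, and C7 has a double bond to the carbon with the hydroxyl group. C2-C8 is the new bond. C2-C9 drops to a single bond, and so do C7-C8 and the double bond between the central carbon and the oxygen.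

As drawn, from left to right, this step is a Nazarov cyclisation. Along the path the bonds change in one stage.

The bond to follow along the path is C2-C8. Two conventions come in here. By bond order is meant the Wiberg bond order in the IAO basis, by charge the IAO charge. Barriers are counted from the minimum at the reactant end of the path; unless something else is named they are given in electronic energy, in the gas phase, at B3LYP-D3(BJ)/def2-SVP.

For the gap between C2 and C8, at 26% of the stretch of the path in which the bonds change the electronic energy at B3LYP-D3(BJ)/def2-SVP in the gas phase is 12.4 kcal/mol above the minimum at the reactant end of the path, with C2-C8 at 2.48 Å (bond order 0.11). Where on the stretch does C2-C8 reach the midpoint of its change? C2-C8 reaches half of its change at 75% of the stretch of the path in which the bonds change.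

How high is the barrier? The calculated climb comes out as a 23.8 kcal/mol barrier in electronic energy above the minimum at the reactant end of the path at B3LYP-D3(BJ)/def2-SVP in the gas phase. Beside it stands a 21.6 kcal/mol barrier in electronic energy above the minimum at the reactant end of the path at ωB97M-V/def2-TZVP//B3LYP-D3(BJ)/def2-SVP in the gas phase.

Where does the transition state lie? The transition state lies at 78% of the stretch of the path in which the bonds change. C2 and C8 are again the atoms to look at there: at 78% of the stretch of the path in which the bonds change the electronic energy at B3LYP-D3(BJ)/def2-SVP in the gas phase is 23.8 kcal/mol above the minimum at the reactant end of the path, with C2-C8 at 1.92 Å (bond order 0.50). At 78% of that stretch the path is not yet at its end: the energy there lies 3.8 kcal/mol above the minimum at the product end of the path. The calculation gives a 20.0 kcal/mol reaction energy in electronic energy between the minima at the two ends of the path at B3LYP-D3(BJ)/def2-SVP in the gas phase.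

How far has the bond change come at the transition state? Judged by how far the bond change has come at the transition state, 58% (under 40% early, over 60% late), the transition state is central; the per cent of the stretch says where it lies on the way, which is another measure.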